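`N#Cc1ccc([C@@:5]2(c3ccccc3)[CH2:1][C:8](=O)[O:7]2)cc1`

Two aryl rings sit on C5 in the reaction `N#Cc1ccc([C@@:5]2(c3ccccc3)[CH2:1][C:8](=O)[O:7]2)cc1>>N#Cc1ccc([C:5](c2ccccc2)=[O:7])cc1.O=[C:8]=[CH2:1]`: a plain phenyl ring and a phenyl ring with a cyano group para to its link to C5. The step drawn here, read from left to right, is a [2+2] cycloreversion of a beta-lactone to a ketene and a carbonyl compound. The reactant holds a ring of four atoms: C5, C1, C8 and O7. C5 is a quaternary stereocentre, and its four neighbours are the two aryl rings, the ring oxygen O7 and the methylene carbon C1. C1 bears two hydrogens and links C5 to C8. C8 is the carbonyl carbon of the lactone: it bears an exocyclic oxygen through a double bond and is singly bound to C1 and O7. O7 stands between C8 and C5. The cyano group is the one difference between the two aryl rings, and no bond of either ring, nor of the cyano group, is on the list of changes. Two ring bonds that share no atom break: C1-C5 and O7-C8. The ring opens into two molecules. C5-O7 rises to a double bond, and C5 is now the carbonyl carbon of a diaryl ketone, still bearing both aryl rings, with its stereocentre gone. C1-C8 rises to a double bond, and this two-carbon fragment leaves as ketene: C1 is its methylene end, and C8 keeps the double bond to its exocyclic oxygen. On geometries from B3LYP-D3(BJ)/def2-SVP throughout: electronic energies in the gas phase, with barriers from the reactant at its lowest located minimum. This step's barrier is 49.1 kcal/mol at M06-2X/def2-TZVP and 51.6 kcal/mol at ωB97M-V/def2-TZVP: it moves by +2.5 kcal/mol. Over 161 steps of the class, computed alike, that change has a median of +0.7 kcal/mol; its middle eight tenths run from +0.1 kcal/mol to +1.6 kcal/mol: this step lies over the upper end of that span. A next step of this class computed alike: its barrier at M06-2X/def2-TZVP plus the class's median, give or take 0.9 kcal/mol, is what to expect at ωB97M-V/def2-TZVP: it held in eight of ten or more of these steps. This step's own sum, 49.8 kcal/mol, misses its barrier at ωB97M-V/def2-TZVP by 1.8 kcal/mol: more than the allowance.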